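`FC(F)(F)[n:2]1[n:7][cH:6][n:9][n:8]1>>FC(F)(F)[N-:2][N+:7]#[CH:6].[N:9]#[N:8]`

`COc1ccc(-[n:2]2[n:7][cH:6][n:9][n:8]2)cc1>>COc1ccc([N-:2][N+:7]#[CH:6])cc1.[N:9]#[N:8]`

Taken from left to right as drawn, each of the two reactions is a loss of dinitrogen from a 2-substituted tetrazole to a nitrile imine.

Both reactions start from the same five-membered ring of four nitrogens and one carbon, with the atoms N2, N7, C6, N9 and N8 in ring order and a hydrogen on C6. In each, one neutral molecule stands on the left-hand side, and two molecules, the nitrile imine and dinitrogen, stand on the right-hand side. The bond changes are common to the trifluoromethyl member and the 4-methoxyphenyl member. C6-N9 and N2-N8 are gone on the right-hand side, so the ring is absent there and N8 and N9 form dinitrogen. The right-hand side has a triple bond between N8 and N9 and a triple bond between C6 and N7. No bond joins two atoms that are unbonded on the left-hand side. N2 carries a negative formal charge and N7 a positive one on the right-hand side. The one group that is changed sits on N2, an atom whose bonds change. In the trifluoromethyl member, the carbon of the trifluoromethyl group is bonded directly to N2. In the 4-methoxyphenyl member, a benzene ring carbon is bonded directly to N2, and the methoxy group stands para to that carbon. On the right-hand side the group remains on N2, the negatively charged end of the nitrile imine.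

The same structures, those optimised at B3LYP-D3(BJ)/def2-SVP, are used at both levels; which member has the lower, that is the more negative, reaction energy is said only for differences above 1.0 kcal/mol; both reaction energies are defined alike: the difference between the separate, relaxed molecules of the two sides, with the left-hand side subtracted; neither the kind of energy nor the medium changes: each number is an electronic reaction energy in the gas phase.

The reaction energies at B3LYP-D3(BJ)/def2-SVP are 12.6 kcal/mol (the trifluoromethyl member) and 22.2 kcal/mol (the 4-methoxyphenyl member); the two differ by 9.6 kcal/mol, with the trifluoromethyl member the lower.

The trifluoromethyl member's reaction energy at ωB97M-V/def2-TZVP amounts to 11.3 kcal/mol, the 4-methoxyphenyl member's to 22.9 kcal/mol; the difference comes to 11.6 kcal/mol, and the lower value belongs to the trifluoromethyl member.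

The difference, the 4-methoxyphenyl member's reaction energy less the trifluoromethyl member's, is what a formal exchange would cost or give: the 4-methoxyphenyl member's reaction forwards together with the trifluoromethyl member's backwards.

As the level changes, the trifluoromethyl member's reaction energy shifts by -1.3 kcal/mol, the 4-methoxyphenyl member's by +0.7 kcal/mol; with its sign, the difference is +9.6 kcal/mol before and +11.6 kcal/mol after the change, 2.0 kcal/mol apart.

For 46 counted pairs from 46 reactions of the class, this change of level shifts a reaction energy by 0.7 kcal/mol and the difference within a pair by 0.6 kcal/mol, median sizes; in eight pairs out of ten the difference changes by at most 1.1 kcal/mol; of 29 pairs with a lower member at B3LYP-D3(BJ)/def2-SVP, that member is still the lower at ωB97M-V/def2-TZVP in 23, the other one in none, and the call is too close in 6; this pair is one of the pairs counted for the class.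

If a pair is a new one of this class, no correction is applied: the difference at B3LYP-D3(BJ)/def2-SVP is taken over at ωB97M-V/def2-TZVP, and eight times out of ten that misses by 1.1 kcal/mol or less; of the 29 ranked pairs the ranking survives in 23; a difference changes by 0.6 kcal/mol in the median, a reaction energy on its own shifts by 0.7 kcal/mol: more, though not twice as much; the 1.1 kcal/mol reflects how the differences scatter, not how accurate either level is.

Carried over unchanged, this pair's difference would be off by 2.0 kcal/mol, outside the 1.1 kcal/mol allowed; and the trifluoromethyl member keeps the lower reaction energy from B3LYP-D3(BJ)/def2-SVP to ωB97M-V/def2-TZVP.

How often such an estimate holds was counted on some computed cases of the class; for further cases it may hold less often.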